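We begin at the reactant end of the path, and I want you to read the drawing with me, atom by atom, with the labels in view: `CC[CH:8]=[N+:1]=[N-:2].C[C:7]#[CH:5]>>CC[C@H:8]1[N:1]=[N:2][C:7](C)=[CH:5]1`. The step drawn here, read from left to right, is a 1,3-dipolar cycloaddition of a diazo compound to an alkyne. Take the left-hand molecule of the pair. C8 carries an ethyl group and one hydrogen, and it is joined to N1, which in turn is joined to the terminal N2. The formal charges sit on the two nitrogens, plus on N1 and minus on N2. Now take the other molecule. C5 is the terminal carbon with its hydrogen, C7 carries the methyl group, and the two are joined by a triple bond.

Turn to the right-hand side of the arrow. You find a ring of five atoms, running C8, N1, N2, C7, C5 and back to C8. Two bonds form to close it: C8-C5 is a new bond, and N2-C7 is a new bond. Look at what else the drawing asks of you. C8-N1 drops to a single bond. C5-C7 is drawn triple on the left and double on the right. N1 and N2 carry no formal charge on the right, and C8 now holds four single bonds, to its ethyl group, its hydrogen, N1 and C5. C7 keeps its methyl group, and C5 keeps its hydrogen.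

Two conventions now. Bond orders are Wiberg bond orders in the IAO basis and charges are IAO charges. The level is B3LYP-D3(BJ)/def2-SVP in the gas phase, the energies are given in electronic energy and a barrier is counted from the complex of the two partners, unless something else is named.

Put your eye on C8 and C5, and on N2 and C7, the pairs of atoms that the new bonds join. In the calculation, the point at 2% of the stretch of the path in which the bonds change has an electronic energy at B3LYP-D3(BJ)/def2-SVP in the gas phase of 8.7 kcal/mol above the complex of the two partners, with 2.57 Å for C8-C5 (bond order 0.07), 2.67 Å for N2-C7 (0.05).

Where does the transition state lie? The transition state is reached at 29% of the stretch of the path in which the bonds change. How high is it? The climb comes out as a barrier of 15.7 kcal/mol at B3LYP-D3(BJ)/def2-SVP in the gas phase, in electronic energy, above the complex of the two partners, beside a barrier of 17.9 kcal/mol at ωB97M-V/def2-TZVP//B3LYP-D3(BJ)/def2-SVP in the gas phase, in electronic energy, above the complex of the two partners. And how far have the two forming bonds come at that point? At the transition state the two forming bonds stand, on average, at 25% of their change in bond order; under 40% counts as early and over 60% as late, so it is early; the per cent of the stretch measures something else, the place on the way. Along the path the bonds change in one stage.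

Now go on along the path and look again at C8-C5 and N2-C7. Next on the path, the point at 49% of the stretch of the path in which the bonds change has an electronic energy at B3LYP-D3(BJ)/def2-SVP in the gas phase of 8.1 kcal/mol above the complex of the two partners, with 1.98 Å for C8-C5 (bond order 0.63), 2.19 Å for N2-C7 (0.48). The path goes on beyond the point at 49% of that stretch: the energy there is still 60.4 kcal/mol above the minimum at the product end of the path. The calculation gives a reaction energy of -52.3 kcal/mol at B3LYP-D3(BJ)/def2-SVP in the gas phase, in electronic energy, between the minima at the two ends of the path.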